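`c1c(n(Cc2c(oc3c(cccc3)c2)=O)[c:5]c(c1=O)OC[CH:9]=[CH2:8])C`

How high is the barrier between the radical at C5 and C9 of its own allyl group?

Step as drawn: `c1c(n(Cc2c(oc3c(cccc3)c2)=O)[c:5]c(c1=O)OC[CH:9]=[CH2:8])C>>c1ccc2cc(Cn3[c:5]4c(c(=O)cc3C)OC[C@@H:9]4[CH2:8])c(oc2c1)=O`. The drawing shows a closure of a five-membered ring by an aryl radical onto an allyl group.

Reading the drawing: the reactant has a six-membered ring holding one nitrogen and a ketone carbonyl. C5 belongs to that ring and is bonded to the nitrogen and to the carbon that bears the allyl ether oxygen. The ring nitrogen also carries a methylene linked to a coumarin, and its other ring neighbour carries a methyl group. C5 and C9 are linked through the ring carbon, the ether oxygen and a methylene, so a bond between them closes a ring.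

One bond forms: C9-C5. Nothing is drawn breaking. C8-C9 falls to a single bond, and in the product the terminal C8 is a methylene carrying the radical, while C9 is a stereocentre.

Open points for later me: how far apart are C5 and C9 in the transition state, how much has the alkene stretched there, and how much energy does the closure release?

For reference on the alkene, the computation finds C8-C9 of length 1.32 Å at the reactant end of the path. And at the saddle point, how long are the two bonds? The computed saddle point shows a C9-C5 distance of 2.34 Å in the transition state, with a C8-C9 distance of 1.34 Å in the transition structure.

What do the same two bonds look like once the ring is closed? The optimised structure carries a C9-C5 distance of 1.52 Å at the path's end, with a C8-C9 distance of 1.48 Å at the path's product end.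

Now the energy. For the numbers from here on, the scale is gas-phase electronic energy, from the minimum on the reactant side. The structures and energies are those of OrbMol v2, which is a neural network potential. The ring closure faces a barrier that comes to 3.3 kcal/mol. Where does the step finish? It comes out with a -30.4 kcal/mol reaction energy from start to end of the path. The path started from a single initial conformer. The potential imitates ωB97M-V in def2-TZVPD.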